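Let us put the bonds on the board and go from there. The reactant is `C[CH2:5][NH:4][CH:6](O)[CH3:3]`, one molecule, and the whole change reads `C[CH2:5][NH:4][CH:6](O)[CH3:3]>>C/[CH:5]=[NH+:4]/[CH-:6]O.[CH4:3]`. We read the changes off the drawings, bond by bond. C3-H5 forms. C6-C3 breaks, and C5-H5 breaks. H5 leaves C5 and ends up on C3, and C3 comes away from C6, so what departs is methane, `[CH4:3]`. What stays is `C/[CH:5]=[NH+:4]/[CH-:6]O`, drawn with a positive formal charge on N4 and a negative one on C6, and with the oxygen still attached to C6. The reacting atoms C3, H5, C5, N4 and C6 close a ring of five atoms at the transition state. Which other reactions change the same bonds, and what do we learn from them about this one?

The members of the class share this much: C3-H5 forms, C6-C3 and C5-H5 break, and C6-N4 and C5-N4 change their bond order, from one reactant molecule, in the RGD1 data set, computed anew at B3LYP-D3(BJ)/def2-SVP. Nothing else is shared by rule. The numbers of the class are counted over 43 of the reactions of this class from the RGD1 data set that we have computed anew, each with a path of our own that joins its two ends.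

We start with geometry and leave the energies for later. How stretched is the bond that hands over the hydrogen at those saddle points? Across that set we find a median C5-H5 length of 1.36 Å at the transition states of the class, bracketed by a 10th-percentile C5-H5 length of 1.31 Å and a 90th-percentile C5-H5 length of 1.51 Å. What does the card then say for our own molecule, bond by bond? For the new bond to hydrogen, the class card's estimate of 1.47 Å for C3-H5 at the transition state, made without this reaction, came out 0.04 Å too long. For the carbon-carbon bond, the class card's estimate of 2.61 Å for C6-C3 at the transition state, made without this reaction, came out 0.14 Å too long. For the bond that gives up the hydrogen, the class card's estimate of 1.35 Å for C5-H5 at the transition state, made without this reaction, came out 0.05 Å too short. The optimised saddle point of this reaction itself has lengths of 1.43 Å for C3-H5 and 2.47 Å for C6-C3 and 1.40 Å for C5-H5 at the transition state.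

Lengths of different kinds of bond are awkward to set side by side, and we need a common measure of progress: by bond order is meant the Wiberg bond order in the IAO basis, at B3LYP-D3(BJ)/def2-SVP. Which of the two breaking bonds has come further? On that measure, C6-C3 is further along than C5-H5 at the transition state. And where on the path does this geometry lie? According to the calculation, the saddle point is central.

Now how high is the climb? A word on conventions before we write an energy down: unless something else is named, an energy here is an electronic energy at ωB97M-V/def2-TZVP on geometries from B3LYP-D3(BJ)/def2-SVP in the gas phase, and a barrier is counted from the minimum at the reactant end of the path. The anchor comes from the other reactions, which show a median barrier of the class of 83.9 kcal/mol in electronic energy above the minimum at the reactant end of the path. Toward the upper end of the spread stands a 90th-percentile barrier of the class of 90.5 kcal/mol. As for where those reactions end up, there is a median reaction energy of the class of 50.2 kcal/mol in electronic energy. How good is such a median as a forecast? Tested on its own set, the card carries a mean absolute error of 5.2 kcal/mol for the card's own estimate of the barrier in electronic energy (the median of the other members), each member left out in turn. For our molecule, the class card's estimate of 83.9 kcal/mol for the barrier in electronic energy above the minimum at the reactant end of the path at ωB97M-V/def2-TZVP//B3LYP-D3(BJ)/def2-SVP in the gas phase, made without this reaction, came out 6.7 kcal/mol too low. That was a forecast from neighbours; the case has its own numbers. Between its end points the calculation finds a reaction energy of 61.3 kcal/mol in electronic energy between the minima at the two ends of the path at ωB97M-V/def2-TZVP//B3LYP-D3(BJ)/def2-SVP in the gas phase. And over the saddle point this reaction has a barrier of 90.6 kcal/mol in electronic energy above the minimum at the reactant end of the path at ωB97M-V/def2-TZVP//B3LYP-D3(BJ)/def2-SVP in the gas phase.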